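The forecaster saw the structures and the bonds that change, and it saw no number of any calculation: no energy, no length, no charge. The drawn reaction is `Fc1c(F)c(F)c([C:10]([CH:4]=[C:9]=[O:1])=[O:7])c(F)c1F.C[C:5]#[C:3]C>>C[c:5]1[o:7][c:10](-c2c(F)c(F)c(F)c(F)c2F)[cH:4][c:9](=[O:1])[c:3]1C`. The step drawn here, read from left to right, is a [4+2] cycloaddition of an alpha-oxoketene with an alkyne to a 4H-pyran-4-one. Partner A is `[O:1]=[C:9]=[CH:4][C:10](=[O:7])c1c(F)c(F)c(F)c(F)c1F`, which bears O1, C4, O7, C9 and C10, and partner B is `C[C:5]#[C:3]C`, which bears C3 and C5.

What can be read off the drawing? In partner A, C9 carries O1 and is joined to C4, C4 is joined to C10, and C10 carries O7 and the pentafluorophenyl ring. In partner B, C3 and C5 are joined by a triple bond, and each bears a methyl group. Two bonds form, O7-C5 and C9-C3. The product is drawn with a six-membered ring. Along the old chain, O7-C10 drops to a single bond, C4-C9 drops to a single bond, and C10-C4 gains double-bond character, while in partner B, C3-C5 drops from a triple to a double bond. The drawing withholds everything else: how high the climb is, how long each forming bond is at the saddle point, and where on the path that point lies.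

The forecaster reasoned that the pentafluorophenyl ring would pull density out of partner A, and that the two methyl groups would make partner B the electron-giving side. It thought the ketene carbon C9 would be the most exposed site for a carbon nucleophile. The forecaster expected C9-C3 to lead at the saddle point, while O7-C5 would remain long. The forecaster argued that a stiff triple bond with two substituents to bend back would keep the barrier up despite the electronic match. A strongly downhill step with a leading carbon-carbon bond would speak against a late saddle point, while the shortening of C9-C3 would speak against an early one. The forecaster concluded that the transition state would be central.

What has to be settled next is the shape of the path. The optimised saddle point carries a single imaginary frequency of 269i cm-1. The path runs in one stage. Which motion does that mode carry? Of the stretching of the two forming bonds in the imaginary mode, C9-C3 makes up 82%.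

How long is each forming bond at that point? The carbon-carbon contact comes out with a C9-C3 distance of 1.83 Å at the transition state. The forecast of 2.08 Å for C9-C3 came out 0.25 Å too long. The oxygen end has an O7-C5 distance of 2.43 Å. The forecast of 2.55 Å for O7-C5 came out 0.12 Å too long, which counts as a hit. What do these contacts become? The finished ring has a C9-C3 distance of 1.48 Å at the product end of the path and an O7-C5 distance of 1.37 Å.

Length alone leaves open how much bonding exists at the saddle point. For that question, bond orders are Wiberg bond orders in the IAO basis and charges are IAO charges, at B3LYP-D3(BJ)/def2-SVP. The saddle point has C9-C3 with a bond order of 0.51 at the transition state and O7-C5 with a bond order of 0.09. C9-C3 has made 48% of its change in bond order, and O7-C5 has made 9% of its change in bond order. The two forming bonds have made 28% of their change in bond order on average. The blind forecast that the transition state would be central does not hold: the saddle point is early.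

Which way does charge travel between the partners? The orbitals come first: the gap from the HOMO of partner A to the LUMO of partner B at B3LYP-D3(BJ)/def2-SVP, 9.0 eV, is larger than the gap from the HOMO of partner B to the LUMO of partner A at B3LYP-D3(BJ)/def2-SVP, 4.5 eV. At the saddle point, partner B has given up 0.35 e of charge at the transition state, and partner A has taken up 0.35 e of charge at the transition state. Where does it show on the reacting atoms? The alkyne end has C5 with a charge of -0.06 e at the reactant end of the path and C5 with a charge of 0.16 e at the transition state. The ketene carbon has C9 with a charge of 0.51 e at the reactant end of the path and C9 with a charge of 0.39 e at the transition state.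

Energies enter here, and energies are given in electronic energy at ωB97M-V/def2-TZVP//B3LYP-D3(BJ)/def2-SVP in the gas phase, unless something else is named, and a barrier is counted from the separated molecules. What does it cost to bend the partners into shape? The electronic distortion energy of partner A at B3LYP-D3(BJ)/def2-SVP in the gas phase, 26.7 kcal/mol, is larger than that of partner B, 12.8 kcal/mol. Against that cost stands an electronic interaction energy of -27.8 kcal/mol between the two distorted partners at the transition state at B3LYP-D3(BJ)/def2-SVP in the gas phase. Where does the path end in energy? The calculation finds a reaction energy in electronic energy between the separate, relaxed molecules of the two sides at ωB97M-V/def2-TZVP//B3LYP-D3(BJ)/def2-SVP in the gas phase that comes to -56.6 kcal/mol.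

How high is the climb itself? A first answer is an 11.8 kcal/mol barrier in electronic energy above the separated molecules at B3LYP-D3(BJ)/def2-SVP in the gas phase. The second answer is an 18.9 kcal/mol barrier in electronic energy above the separated molecules at ωB97M-V/def2-TZVP//B3LYP-D3(BJ)/def2-SVP in the gas phase. The blind forecast of 22.0 kcal/mol for the barrier in electronic energy above the separated molecules at ωB97M-V/def2-TZVP//B3LYP-D3(BJ)/def2-SVP in the gas phase came out 3.1 kcal/mol too high.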